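`C[NH:2][C@:1](C)(O)[C@:7](N)(O)[CH3:8]`

The ring of atoms in which the bonds change holds four atoms at the saddle point, C1, N2, C8 and C7, in the reaction `C[NH:2][C@:1](C)(O)[C@:7](N)(O)[CH3:8]>>C/[C:1](O)=[C:7](\N)O.C[NH:2][CH3:8]`. In this step, as in every member of its class, a carbon-nitrogen bond forms, a carbon-carbon bond breaks, a carbon-nitrogen bond breaks and a carbon-carbon single bond becomes a double bond; the members are steps that start from one molecule, all from two public data sets and recomputed here. The class takes in which changing bonds share an atom and leaves out all else in a structure; in size the members go up to 10 non-hydrogen atoms. The reactant is one open-chain molecule whose backbone is the C1-C7 bond, with both carbons drawn as stereocentres and neither bearing hydrogen. C1 carries a methyl group, a hydroxyl group and N2. C7 carries a hydroxyl group, an amino group and the methyl carbon C8. N2 is an amine nitrogen with one methyl group and one hydrogen of its own, and its third bond is to C1. C8 and N2 stand on adjacent carbons and share no bond in the reactant; between them, C8-N2 forms. C7-C8 breaks, and C1-N2 breaks, which parts the nitrogen from the backbone. The products are two molecules. C1-C7 rises to a double bond in `C/[C:1](O)=[C:7](\N)O`, an alkene in which C1 bears a methyl and a hydroxyl group and C7 an amino and a hydroxyl group. The other product, `C[NH:2][CH3:8]`, is dimethylamine: N2 now bears two methyl groups and one hydrogen. B3LYP-D3(BJ)/def2-SVP for energies, geometries and harmonic frequencies alike, an ideal gas at 298.15 K and 1 atm; in this class one molecule passes through the saddle point, and barriers count from the minimum at the reactant end of the path. A Gibbs free energy of activation adds to the electronic barrier the changes in zero-point energy, thermal enthalpy and, times minus the temperature, entropy. This step's barrier is 99.8 kcal/mol in electronic energy and 96.6 kcal/mol in free energy: a correction of -3.2 kcal/mol. Taken alone the entropy term amounts to -0.3 kcal/mol; with one molecule, translation is kept and rotation nearly so, and what changes is vibration. Counted over 387 of the class's steps, the correction has a median of -1.9 kcal/mol; the middle four fifths reach from -3.4 kcal/mol to -0.8 kcal/mol; the step told here lies inside that range. Taking 1.9 kcal/mol off the electronic barrier of each of these steps gave the one in free energy to within 1.5 kcal/mol in at least four cases in five: the margin to keep. The rule's answer for this step is 97.9 kcal/mol, the calculated barrier 96.6 kcal/mol; they part by 1.3 kcal/mol: inside the margin.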